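Two bonds to make, one to break: in `FC(F)(F)[C:3]#[CH:5].Cl[B:9](Cl)[Cl:7]>>FC(F)(F)/[C:3](=[CH:5]/[Cl:7])[B:9](Cl)Cl`, C3-B9 and C5-Cl7 form and B9-Cl7 breaks. The step drawn here, read from left to right, is a haloboration of an alkyne, boron and the halogen adding to one side over four centres. The alkyne is `FC(F)(F)[C:3]#[CH:5]`, a terminal one: C5 is the end carbon and carries the hydrogen, C3 is the inner carbon and carries the trifluoromethyl group. C3-C5 is drawn as a triple bond here and as a double bond in the product. The boron partner is boron trichloride, `Cl[B:9](Cl)[Cl:7]`, with three chlorines on B9 and nothing else; Cl7 is the one of the three that ends up on carbon. In the product, `FC(F)(F)/[C:3](=[CH:5]/[Cl:7])[B:9](Cl)Cl`, C3 now bears the trifluoromethyl group and B9, C5 bears the hydrogen and Cl7, and B9 is left with two chlorines and C3. As drawn, B9 and Cl7 stand cis across C3-C5, with the trifluoromethyl group trans to Cl7. Both barriers are electronic energies in the gas phase, counted from the separated molecules, on geometries from B3LYP-D3(BJ)/def2-SVP. 25.3 kcal/mol at B3LYP/def2-SVP, 18.0 kcal/mol at B3LYP-D3(BJ)/def2-SVP: this step's barrier moves by -7.3 kcal/mol between the two. Eight of ten of the 53 steps of its class computed alike show a move between -10.4 kcal/mol and -6.1 kcal/mol, with a median of -8.0 kcal/mol: this step lies inside that span. The rule to carry over to a next step of this class computed alike: barrier at B3LYP/def2-SVP plus the class's median gives the barrier at B3LYP-D3(BJ)/def2-SVP, within 2.4 kcal/mol for eight of ten or more of the steps counted. Taken as it is, this step's barrier at B3LYP/def2-SVP misses the one at B3LYP-D3(BJ)/def2-SVP by 7.3 kcal/mol; once the median is added the distance is 0.7 kcal/mol (the sum: 17.3 kcal/mol): within the allowance. This step belongs to the 53 steps counted.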